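The bonds to make and break, read from `CS[C:5](=[S:6])[O:2][CH2:7][CH2:8]O[Si](C)(C)C>>CS[C:5]([SH:6])=[O:2].C[Si](C)(C)O[CH:8]=[CH2:7]`: H8-S6 forms, and H8-C8 and C7-O2 break. As drawn, from left to right, this step is a Chugaev elimination. The left side holds one molecule, `CS[C:5](=[S:6])[O:2][CH2:7][CH2:8]O[Si](C)(C)C`, a xanthate ester. Its carbon C5 carries a methylthio group, a double bond to S6 and a single bond to O2. O2 is joined to C7, a methylene carbon with two hydrogens, and C7 is joined to C8, which carries H8, one further hydrogen and a trimethylsilyloxy group. Counting along the chain from S6 through C5, O2, C7 and C8, H8 is the sixth atom. The right side holds two molecules. In `CS[C:5](=[O:2])[SH:6]`, a dithiocarbonate, O2-C5 rises to a double bond and C5-S6 drops to a single bond; C5 carries the methylthio group, and S6 carries the former H8, which passes to it from C8, as a thiol hydrogen. In `[CH2:7]=[CH:8]O[Si](C)(C)C`, trimethylsilyl vinyl ether, C8-C7 rises to a double bond: C8 bears the trimethylsilyloxy group and one hydrogen, and C7 is a terminal methylene carbon. The two-carbon link of C7 and C8 ends up in the vinyl ether, and C5, O2 and S6 end up in the other molecule. By reaction energy is meant the difference between the separate, relaxed molecules of the two sides; the geometries come from B3LYP-D3(BJ)/def2-SVP and stay the same at both levels; the energies are electronic, in the gas phase. The reaction energy of this step is 9.5 kcal/mol at B3LYP-D3(BJ)/def2-SVP, 3.9 kcal/mol at B3LYP-D3(BJ)/def2-TZVP: a shift of -5.6 kcal/mol. Among the 148 steps counted for this class, the median shift is -5.9 kcal/mol, with eight of ten between -7.3 kcal/mol and -5.0 kcal/mol; this step, one of those counted, lies inside that span. On a further step of the class, the reaction energy at B3LYP-D3(BJ)/def2-TZVP is estimated as the one at B3LYP-D3(BJ)/def2-SVP less 5.9 kcal/mol, give or take 1.4 kcal/mol (how far that span reaches from its median); such a margin covers the move from one level to the other and says nothing of the error left at the second. On this step: 9.5 kcal/mol less 5.9 kcal/mol gives 3.6 kcal/mol, where B3LYP-D3(BJ)/def2-TZVP gives 3.9 kcal/mol, 0.3 kcal/mol away, inside the margin.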